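`[H]/N=[CH:4]\[N:3]=[CH:6]/[CH2:9]O`

C9-H4, C9-C6 and C4-H4: which of these bonds are made and which are broken in `[H]/N=[CH:4]\[N:3]=[CH:6]/[CH2:9]O>>O[CH3:9].N=[C:4]=[N+:3]=[CH-:6]`? What changes in this step is this: a carbon-hydrogen bond forms, a carbon-carbon bond breaks, a carbon-hydrogen bond breaks and a carbon-nitrogen single bond becomes a double bond; the class of this step holds steps that start from one molecule, taken from two public data sets and computed anew, that share one pattern of such changes with it. In the steps of one class the same bonds change and the same ones share an atom; the members have at most 10 non-hydrogen atoms.

What is the starting molecule? The reactant `[H]/N=[CH:4]\[N:3]=[CH:6]/[CH2:9]O` is one open chain of six non-hydrogen atoms and carries no formal charge. At one end stands a nitrogen with one hydrogen, double-bonded to C4. C4 bears H4 and is singly bonded to N3. N3 is double-bonded to C6, which bears one hydrogen and is singly bonded to C9. C9 is a methylene carbon that carries the hydroxyl group.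

How far apart are the atoms that share the hydrogen? C4 and C9 are joined through N3 and C6, and three bonds of the chain separate them.

Which bond goes with which atom? C4-H4 breaks and C9-H4 forms, and the former H4 is now bound to C9. C9-C6 breaks, and the chain parts into two molecules. C4-N3 rises to a double bond.

What is new in the products? In methanol, `[CH3:9]O`, C9 bears the former H4 where C6 stood, which gives it three hydrogens. The second product, `[CH-:6]=[N+:3]=[C:4]=N`, is a chain of four non-hydrogen atoms. In it C4 bears no hydrogen and is double-bonded to both nitrogens, N3 has a formal positive charge, and C6 has a formal negative charge and one hydrogen.

One level throughout, B3LYP-D3(BJ)/def2-SVP, geometries and harmonic frequencies included; 298.15 K, an ideal gas at 1 atm; in this class one molecule passes through the saddle point; each barrier is taken from the minimum at the reactant end of the path.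

The Gibbs free energy of activation is the electronic barrier plus the changes in zero-point energy and thermal enthalpy, plus the entropy term, which is minus the temperature times the change in entropy.

In electronic energy the barrier is 91.7 kcal/mol, in free energy 85.0 kcal/mol: this step's correction comes to -6.7 kcal/mol.

Taken alone the entropy term amounts to -1.1 kcal/mol; with one molecule, translation is kept and rotation nearly so, and what changes is vibration.

The class is counted over 69 steps: their median correction is -6.3 kcal/mol, and four in five of them fall between -7.3 kcal/mol and -4.1 kcal/mol; the step told here lies inside that range.

The rule to carry over: electronic barrier less 6.3 kcal/mol gives the barrier in free energy, within 2.2 kcal/mol for at least four in five counted steps.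

Checked on this step itself: 85.4 kcal/mol from the rule, 85.0 kcal/mol from the calculation, a distance of 0.4 kcal/mol, inside the margin. For steps of this kind the more reliable ωB97M-V/def2-TZVP puts the electronic barrier about 9 kcal/mol higher than B3LYP-D3(BJ)/def2-SVP does, which would make it about 101 kcal/mol for this step.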